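Let us begin with the bonds that have to be made and broken, and you will name them by their atom labels, reading from this reaction: `C/[CH:9]=[CH:6]/[CH:7]=[CH:8]/C#N.N#C[C:4]#[CH:1]>>C[C@@H:9]1[CH:6]=[CH:7][C@H:8](C#N)[C:4](C#N)=[CH:1]1`. The step drawn here, read from left to right, is a Diels-Alder reaction with an alkyne as the dienophile.

What do you have on the left? One molecule, `C/[CH:9]=[CH:6]/[CH:7]=[CH:8]/C#N`, is the diene: a chain of four carbons, C9, C6, C7 and C8, with the double bonds C9-C6 and C7-C8 joined through the single bond C6-C7. Both double bonds are drawn trans. The other molecule, `[CH:1]#[C:4]C#N`, is the alkyne, with its triple bond between C1 and C4.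

What sits at the reacting atoms? C9 carries a methyl group and one hydrogen, C8 a cyano group and one hydrogen, and C6 and C7 one hydrogen each. On the alkyne, C4 carries a cyano group and C1 one hydrogen.

Which bonds have to be made? Two: C9-C1 forms, and C8-C4 forms. The methyl-bearing end of the diene meets the hydrogen-bearing carbon of the alkyne, and the cyano-bearing end meets the cyano-bearing carbon.

And which have to be broken? No bond breaks outright; four bonds change their order. C9-C6 drops to a single bond, C7-C8 drops to a single bond, C6-C7 rises to a double bond, and the triple bond C1-C4 becomes a double bond.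

What is new in the product, `C[C@@H:9]1[CH:6]=[CH:7][C@H:8](C#N)[C:4](C#N)=[CH:1]1`? You now have a six-membered carbon ring with double bonds at C6-C7 and C1-C4. The two cyano groups stand on the neighbouring ring atoms C8 and C4, and C9 and C8 are stereocentres, each with a hydrogen and its original group.

Barriers from the separated molecules, in electronic energy, in the gas phase, on geometries optimised at B3LYP-D3(BJ)/def2-SVP. 24.9 kcal/mol at B3LYP/def2-SVP, 16.3 kcal/mol at B3LYP-D3(BJ)/def2-SVP: this step's barrier moves by -8.6 kcal/mol between the two. Over 78 steps of the class, computed alike, that change has a median of -8.5 kcal/mol; its middle eight tenths run from -9.8 kcal/mol to -7.3 kcal/mol: this step lies inside that span. The barrier at B3LYP/def2-SVP with the class's median added came within 1.3 kcal/mol of the barrier at B3LYP-D3(BJ)/def2-SVP in eight of ten or more of these steps: allow for as much on a next step of the class. Held against this step: the sum, 16.4 kcal/mol, lies 0.1 kcal/mol from the barrier at B3LYP-D3(BJ)/def2-SVP, 16.3 kcal/mol: inside the allowance.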